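`CO[CH2:9][C@@H:1](C)[CH:3]=O`

The labels C1, C3 and C9 mark the carbon atoms whose bonds are made and broken in `CO[CH2:9][C@@H:1](C)[CH:3]=O>>CO/[CH:9]=[CH:1]\C.O=[CH2:3]`; H9 is the hydrogen that moves from C9. What changes in this step is this: a carbon-hydrogen bond forms, a carbon-carbon bond breaks, a carbon-hydrogen bond breaks and a carbon-carbon single bond becomes a double bond; the class of this step holds steps that start from one molecule, taken from two public data sets and computed anew, that share one pattern of such changes with it. Of a structure only the changing bonds, and which of them have an atom in common, decide on membership; 10 non-hydrogen atoms is the largest member's size. The reactant `CO[CH2:9][C@@H:1](C)[CH:3]=O` is an open-chain aldehyde. Its formyl carbon C3 bears the carbonyl oxygen and one hydrogen and is joined to C1. C1 is a stereocentre: besides C3 and C9 it bears a methyl group and one hydrogen. C9 is a methylene carbon that bears H9, a second hydrogen and the methoxy group, attached through its oxygen. C9-H9 breaks and C3-H9 forms. C1-C3 breaks, and C9-C1 rises to a double bond. At the saddle point, C1, C3, C9 and H9 form a ring of four atoms. Two separate molecules result. One is formaldehyde, `[CH2:3]=O`, in which C3 now bears the former H9. The other is the enol ether `C/[CH:1]=[CH:9]\OC`, whose new feature is the C9-C1 double bond: C9 bears the methoxy group and one hydrogen, C1 bears the methyl group and one hydrogen, and the two groups are drawn cis. The stereocentre at C1 is gone. Both barriers count from the minimum at the reactant end of the path, at B3LYP-D3(BJ)/def2-SVP in the gas phase, with geometries and harmonic frequencies of that level; in this class one molecule passes through the saddle point. Vibrations keep half a quantum each even at absolute zero: the zero-point energy; its change on the way to the saddle point goes into the barrier. In electronic energy the barrier is 68.2 kcal/mol, with zero-point energy 65.0 kcal/mol: this step's correction comes to -3.2 kcal/mol. -3.7 kcal/mol is the median correction over 270 of the class's steps, and -5.7 kcal/mol to -2.9 kcal/mol holds four in five of them; the step told here lies inside that range. Taking 3.7 kcal/mol off the electronic barrier of each of these steps gave the one with zero-point energy to within 2.0 kcal/mol in at least four cases in five: the margin to keep. Here: 68.2 kcal/mol less 3.7 kcal/mol leaves 64.5 kcal/mol, against 65.0 kcal/mol computed: 0.5 kcal/mol apart, inside the margin.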